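What can be read off before any calculation? The amine `C[N:4](C)C` has three methyl groups on N4. The alkyl chloride `C[C@@H:5]([CH3:7])[Cl:3]` has Cl3 on C5, and C5 also bears a hydrogen and two methyl groups. One of those methyl groups is C7, and H7 is one of its hydrogens.

What has to be known next is which bonds each path touches. The first path is the anti elimination, `C[N:4](C)C.C[C@@H:5]([CH3:7])[Cl:3]>>C[NH+:4](C)C.C[CH:5]=[CH2:7].[Cl-:3]`. Here N4-H7 forms, H7-C7 breaks, C5-Cl3 breaks and C7-C5 rises to a double bond. The second path is the substitution at a secondary carbon, `C[N:4](C)C.C[CH:5](C)[Cl:3]>>C[N+:4](C)(C)[CH:5](C)C.[Cl-:3]`. Here N4-C5 forms and C5-Cl3 breaks. Both paths break C5-Cl3, and both put a new bond on N4. They differ in the atom that N4 bonds to: H7 on one path, C5 on the other.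

What would one expect from the structures alone? The forecaster reasoned that the amine would be a poor proton acceptor for a carbon-hydrogen bond with no activating group nearby. It reasoned that pulling H7 off C7 would cost more than direct bond formation to C5. The forecaster thought that the methyl groups on C5 and N4 would hinder that direct attack to a moderate degree. The forecaster judged that the weak basicity would outweigh this hindrance, and it expected that the substitution transition state would lie below the other by a stated gap.

First the terms of the comparison: the level is ωB97M-V/def2-TZVP//B3LYP-D3(BJ)/ma-def2-SVP (with p functions on hydrogen) in a conductor-like polarizable continuum model of acetonitrile and the energies are given in electronic energy, unless something else is named; a barrier is counted from the complex of the two partners; the geometries were optimised in that medium too. The ordering of the two barriers: the blind forecast that the substitution at a secondary carbon path would have the lower barrier holds: the barrier in electronic energy above the complex of the two partners at ωB97M-V/def2-TZVP//B3LYP-D3(BJ)/ma-def2-SVP (with p functions on hydrogen) in a conductor-like polarizable continuum model of acetonitrile on the anti elimination path, 27.8 kcal/mol, is higher than that on the substitution at a secondary carbon path, 19.1 kcal/mol. The blind forecast of 4.0 kcal/mol for the gap by which the substitution at a secondary carbon path would lie below the other, both barriers taken in electronic energy above the complex of the two partners at ωB97M-V/def2-TZVP//B3LYP-D3(BJ)/ma-def2-SVP (with p functions on hydrogen) in a conductor-like polarizable continuum model of acetonitrile, came out 4.7 kcal/mol too small.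

What is the gap between the two paths, stated by itself? The barrier in electronic energy above the complex of the two partners at ωB97M-V/def2-TZVP//B3LYP-D3(BJ)/ma-def2-SVP (with p functions on hydrogen) in a conductor-like polarizable continuum model of acetonitrile of the substitution at a secondary carbon path lies 8.7 kcal/mol below that of the anti elimination path. The substitution at a secondary carbon path is favoured over the anti elimination path, of the paths computed.

What does the geometry's own level give for each barrier? Here the calculation has a barrier on the anti elimination path of 15.8 kcal/mol in electronic energy above the complex of the two partners at B3LYP-D3(BJ)/ma-def2-SVP (with p functions on hydrogen) in a conductor-like polarizable continuum model of acetonitrile. Beside it stands a barrier on the substitution at a secondary carbon path of 11.2 kcal/mol in electronic energy above the complex of the two partners at B3LYP-D3(BJ)/ma-def2-SVP (with p functions on hydrogen) in a conductor-like polarizable continuum model of acetonitrile.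

And what of the energy between the two ends of each path? The reaction energy in electronic energy between the minima at the two ends of the path at ωB97M-V/def2-TZVP//B3LYP-D3(BJ)/ma-def2-SVP (with p functions on hydrogen) in a conductor-like polarizable continuum model of acetonitrile on the anti elimination path, -1.8 kcal/mol, is higher than that on the substitution at a secondary carbon path, -20.2 kcal/mol.

Barriers alone say nothing about the shape of the saddle points, and a sceptic will want to look at those next. The charges are IAO charges and the bond orders are of Wiberg's kind, in the IAO basis, at B3LYP-D3(BJ)/ma-def2-SVP (with p functions on hydrogen). What has happened to each changing bond? For the transfer of H7, N4-H7 has covered 33% of the way to its product bond order at the transition state of the anti elimination path, and H7-C7 has covered 40% of the way to its product bond order. For the bond to Cl3, C5-Cl3 has covered 70% of the way to its product bond order. At the transition state of the anti elimination path, N4-H7 is less advanced than C5-Cl3, and C5-Cl3 is further along than H7-C7 at the transition state of the anti elimination path. The transition state of the anti elimination path is central.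

The same question goes to the substitution. Here N4-C5 has covered 24% of the way to its product bond order at the transition state of the substitution at a secondary carbon path, and C5-Cl3 has covered 56% of the way to its product bond order. C5-Cl3 is further along than N4-C5 at the transition state of the substitution at a secondary carbon path, and the transition state of the substitution at a secondary carbon path is early.

What charge does Cl3 carry at these two saddle points? The calculation has Cl3 with a charge of -0.78 e at the transition state of the anti elimination path and Cl3 with a charge of -0.69 e at the transition state of the substitution at a secondary carbon path. And C5, which holds Cl3 in the reactant? The optimised structures show C5 with a charge of 0.10 e at the transition state of the anti elimination path and C5 with a charge of 0.13 e at the transition state of the substitution at a secondary carbon path.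

That leaves N4, the atom that takes up a new bond on both paths. The charge on N4 at the transition state of the anti elimination path, -0.13 e, is more positive than that at the transition state of the substitution at a secondary carbon path, -0.18 e.

Does the charge on N4 go along with the barrier here?

In this pair the lower barrier in electronic energy above the complex of the two partners at ωB97M-V/def2-TZVP//B3LYP-D3(BJ)/ma-def2-SVP (with p functions on hydrogen) in a conductor-like polarizable continuum model of acetonitrile goes with the more negative charge on N4 at the transition state.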